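Bonds to make and break, read off `Br[C:7]#[N+:2][O-:6].C[C:8](c1ncco1)=[O:4]>>C[C@@:8]1(c2ncco2)[O:6][N:2]=[C:7](Br)[O:4]1`: C7-O4 and O6-C8 form, while C7-N2 goes from a triple to a double bond and O4-C8 drops to a single bond.

The step drawn here, read from left to right, is a 1,3-dipolar cycloaddition of a nitrile oxide to a carbonyl group.

Notes on the left side. The nitrile oxide `Br[C:7]#[N+:2][O-:6]` carries bromine on C7, and the drawing puts a formal positive charge on N2 and a formal negative charge on O6, which is a terminal oxygen here. The carbonyl partner `C[C:8](c1ncco1)=[O:4]` is a ketone. Its carbonyl carbon C8 bears a methyl group and an oxazole ring, and that ring is attached through its carbon between the ring nitrogen and the ring oxygen. O4 is the carbonyl oxygen, also terminal on this side.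

Notes on the right side. A single molecule stands here, `C[C@@:8]1(c2ncco2)[O:6][N:2]=[C:7](Br)[O:4]1`, and it has a new ring of five atoms. In that ring, O4 bridges C8 and C7, and O6 bridges C8 and N2. The two oxygens of the new ring share C8, and the methyl group and the oxazole ring make C8 a stereocentre, drawn here as one configuration. The product carries no formal charges.

Both reaction energies are taken between the separate, relaxed molecules of the two sides, the reactant side's energy being taken off the product side's; throughout this class two molecules become one; everything here is at B3LYP-D3(BJ)/def2-SVP in the gas phase, the geometries and harmonic frequencies too; free energies are for ideal gases at 298.15 K, each species at 1 atm; the entropy term of a correction is minus that temperature times the change of entropy, so a loss of entropy gives it a plus sign.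

This step's reaction energy is -32.2 kcal/mol in electronic energy and -16.2 kcal/mol in free energy: a correction of +16.0 kcal/mol.

The entropy term, taken alone, is +14.5 kcal/mol: joining two molecules into one turns translation and rotation into vibration; zero-point energy and thermal enthalpy account for the other +1.5 kcal/mol of the correction.

Over all 30,148 computed steps in which two molecules become one, whatever their class, none larger than 28 non-hydrogen atoms, the corrections centre on a median of +18.1 kcal/mol, with four in five between +16.0 kcal/mol and +19.8 kcal/mol; for a similar step of a class not counted here the rule by the count of molecules says: add 18.1 kcal/mol to its electronic reaction energy; margin 2.1 kcal/mol. That count is mostly of cycloadditions, though, and a whole class of any kind can lie outside its margin, often at about 15 kcal/mol.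

Narrowed to this class (75 counted steps) the median correction is +17.4 kcal/mol and four in five fall between +16.2 kcal/mol and +18.4 kcal/mol; this step's own correction lies under that range.

For a further step of the class: add 17.4 kcal/mol to its electronic reaction energy to obtain the one in free energy; margin 1.2 kcal/mol (that range's widest reach from the median: at least four in five of the counted corrections are inside that margin); such a margin covers the correction alone and says nothing of how accurate either reaction energy is.

For this step the count of molecules alone leads to -14.1 kcal/mol, the calculation to -16.2 kcal/mol: a gap of 2.1 kcal/mol, inside the count's margin of 2.1 kcal/mol.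

The class's rule, worked likewise: -32.2 kcal/mol plus 17.4 kcal/mol gives -14.8 kcal/mol, and that lies 1.4 kcal/mol from the computed -16.2 kcal/mol, outside the class's margin of 1.2 kcal/mol; here the class's rule comes nearer. B3LYP-D3(BJ)/def2-SVP puts this step's electronic reaction energy too high: on the same geometries ωB97M-V/def2-TZVP gives -41.5 kcal/mol.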